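`C[N:6]=[N+:9]=[N-:3].C[C:5]#[C:8]c1ccc(Br)cc1`

Let us put the ring on the board straight away: five atoms, N6, N9 and N3 from one molecule, C5 and C8 from the other. Written out, the reaction as drawn is `C[N:6]=[N+:9]=[N-:3].C[C:5]#[C:8]c1ccc(Br)cc1>>C[n:6]1[n:9][n:3][c:5](C)[c:8]1-c1ccc(Br)cc1`. The step drawn here, read from left to right, is a 1,3-dipolar cycloaddition of an azide to an alkyne.

We read the two molecules atom by atom. In the azide, N6 carries a methyl group, N9 in the middle bears the formal positive charge, and N3 at the free end bears the formal negative charge. In the alkyne, a triple bond joins C8 and C5; C5 carries a methyl group and C8 carries the bromophenyl ring. Now we look at the right-hand side of the drawing. N6 is bonded to C8 and N3 is bonded to C5, so the five atoms close into one ring. Two bonds form: N6-C8 and N3-C5. The methyl groups and the bromophenyl ring stay on the atoms that carry them on the left-hand side.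

What is open for us now is the energy along the path, and where the distances between these atoms stand on it. Two conventions go on the board. Energies are given in electronic energy at B3LYP-D3(BJ)/def2-SVP in the gas phase and a barrier is counted from the complex of the two partners, unless something else is named. By bond order is meant the Wiberg bond order in the IAO basis, by charge the IAO charge.

We walk the path from the reactant end, and we keep our eyes on N6 with C8 and on N3 with C5. In the calculation, at 25% of the stretch of the path in which the bonds change, the electronic energy at B3LYP-D3(BJ)/def2-SVP in the gas phase is 21.7 kcal/mol above the complex of the two partners, with N6-C8 at 2.27 Å (bond order 0.21), N3-C5 at 2.19 Å (0.26).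

Where does the transition state lie? The transition state lies at 29% of the stretch of the path in which the bonds change. How far have the bond changes come there? Judged by how far the bond changes have come at the transition state, 22% on average (under 40% early, over 60% late), the transition state is early; the per cent of the stretch says where it lies on the way, which is another measure. How high is the barrier? The calculation finds a barrier that comes to 21.9 kcal/mol above the complex of the two partners, in electronic energy at B3LYP-D3(BJ)/def2-SVP in the gas phase. Next to it we write a barrier that comes to 25.2 kcal/mol above the complex of the two partners, in electronic energy at ωB97M-V/def2-TZVP//B3LYP-D3(BJ)/def2-SVP in the gas phase. The path runs in one stage.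

Beyond the transition state we look again at N6 and C8, and at N3 and C5, and there at 97% of the stretch of the path in which the bonds change, the electronic energy at B3LYP-D3(BJ)/def2-SVP in the gas phase is 45.5 kcal/mol below the complex of the two partners, with N6-C8 at 1.48 Å (bond order 1.12), N3-C5 at 1.39 Å (1.27).

At 97% of that stretch the path is not yet at its end: the energy there lies 19.2 kcal/mol above the minimum at the product end of the path. The computed path has a reaction energy that comes to -64.7 kcal/mol between the minima at the two ends of the path, in electronic energy at B3LYP-D3(BJ)/def2-SVP in the gas phase.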